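The pyrrolidine, the biaryl arm with its methyl sulfone and every stereocentre stay the same on both sides of this step. Here is the molecule: `CS(=O)(=O)c1ccc(-c2ccccc2[C@@H]2CNC[C@H:6]2[C:1](=O)[N:5]2[CH2:4][CH2:7][O:2][CH2:3][C@@H:9]2[c:8]2ccccc2)cc1`. The outer benzene ring carries the methyl sulfone opposite its bond to the inner benzene ring, and the inner ring bears the pyrrolidine beside that bond. The pyrrolidine carbon C6 carries the amide carbonyl carbon C1, and C1 is bonded to the morpholine nitrogen N5. The motion is a morpholine ring passing out of its chair. Its atoms run C4-C7-O2-C3-C9-N5, with the oxygen O2 opposite N5 and a phenyl ring attached through C8 to C9, directly beside the amide nitrogen. A neural network potential named OrbMol v2 supplied both geometries and energies. The drawing leaves some questions open. Which way does the phenyl on C9 point at the start? What shape does the ring take at the far end of the step? How deep is the pucker along the way? Does N5 keep its geometry as the ring moves, and how far does the amide about C1-N5 leave the flat at the top? C8 on C9 is equatorial in the starting chair. A chair stands at the start and a twist-boat at the end. The ring's puckering amplitude is 0.58 Å in the chair, 0.58 Å at the transition state and 0.79 Å in the twist-boat. The total of the bond angles around N5 moves from about 355° through 350° at the saddle to about 350°. At the saddle point the departure from flat about C1-N5 comes to about 35°. The potential was trained to match ωB97M-V/def2-TZVPD. Now for the energies. The scale is gas-phase electronic energy, from the starting form, except where stated. From the chair the ring makes a climb of 6.9 kcal/mol in electronic energy to the saddle point, and the same passage carries 7.0 kcal/mol as the free energy of activation at 298 K (low modes treated after Grimme). The path was traced from a single initial conformer. The end lies 1.8 kcal/mol above the start in electronic energy. The twist-boat then faces a barrier of 5.1 kcal/mol in electronic energy for the way back. The free energy of the step at 298 K comes to 2.0 kcal/mol. The opposite chair lies beyond this step and was not computed.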